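What barrier does this step have, how does that barrier stand among steps of its class, and what allowance does a next step of the class need? A vinyl group and a methyl group sit on one reacting carbon, an oxygen on a second, and a methyl group on a third in the step as drawn: `C=C[C:8](C)=[C:5]=O.C[C:6]1=[CH:3]C1>>C=C[C@@:8]1(C)[C:5](=O)[C@@H:3]2C[C@:6]12C`.

The step drawn here, read from left to right, is a [2+2] cycloaddition of a ketene with an alkene to a cyclobutanone.

In the ketene, C5 is the central atom of the cumulated unit: it bears the oxygen through one double bond and C8 through another, and it carries no further group. C8 bears the methyl group and the vinyl group, and it carries no hydrogen. The vinyl group keeps its carbon-carbon double bond on both sides of the arrow and stands outside the bond changes. The alkene is a cyclopropene: a three-membered ring of C3, C6 and one methylene carbon, with its double bond between C3 and C6. C6 bears the methyl group, C3 bears one hydrogen, and the methylene carbon links the two. Two bonds form, C8-C6 and C5-C3. C8-C5 drops to a single bond, and C3-C6 drops to a single bond. The carbon-oxygen double bond at C5 stays as drawn. New in the product is a four-membered ring of C8, C5, C3 and C6, which shares the C3-C6 bond with the three-membered ring. C8 is now a quaternary carbon bearing the methyl and vinyl groups, C5 is a ketone carbonyl carbon, C3 keeps its hydrogen, and C6 keeps its methyl group.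

Electronic energies in the gas phase, barriers from the separated molecules; both levels on geometries from B3LYP-D3(BJ)/def2-SVP. This step's barrier is 8.3 kcal/mol at B3LYP-D3(BJ)/def2-SVP and 14.1 kcal/mol at ωB97M-V/def2-TZVP: it moves by +5.8 kcal/mol. The class's own record, 86 steps computed alike: a median move of +5.5 kcal/mol, eight of ten from +4.8 kcal/mol to +6.7 kcal/mol: this step lies inside that span. Add the class's median to a barrier at B3LYP-D3(BJ)/def2-SVP: in eight of ten or more of these steps the sum lay within 1.2 kcal/mol of the barrier at ωB97M-V/def2-TZVP; on a next step of the class allow for as much. For this step too the sum came within the allowance: 13.8 kcal/mol, 0.3 kcal/mol from its barrier at ωB97M-V/def2-TZVP.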